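`C/[N:9]=[C:7](\c1ccc([N+](=O)[O-])cc1)[N:6]=[N+:1]=[N-:2]`

Let us begin with what sits on the reacting atoms. C7 carries the nitrophenyl group and is bonded to both N9 and N6. N9 carries a methyl group. The azide chain runs N6, N1, N2, and N2 is its terminal nitrogen. On the board we have `C/[N:9]=[C:7](\c1ccc([N+](=O)[O-])cc1)[N:6]=[N+:1]=[N-:2]>>C[n:9]1[c:7](-c2ccc([N+](=O)[O-])cc2)[n:6][n:1][n:2]1`. The step drawn here, read from left to right, is an azide-tetrazole ring closure.

The product is a five-membered ring of four nitrogens and one carbon. N9-N2 is the new bond. C7-N6 gains double-bond character, and N9-C7 drops to a single bond.

How high should the climb be? The forecaster mistakenly reasoned that N9 needs a rotation or an inversion to reach N2, though in the drawn E imine the N9 lone pair already points to the azide side. It thought that this supposed reorganization and the lost linear conjugation of the azide would make up the barrier. The forecaster expected the nitrophenyl group to make N9 a poorer nucleophile and to raise the barrier slightly. The closed ring should lie clearly downhill of the open azide. The forecaster reasoned that conjugation with the nitrophenyl group would trim that gain slightly.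

Now we need a common footing. Barriers are counted from the reactant at its lowest located minimum; unless something else is named they are given in electronic energy, in the gas phase, at ωB97M-V/def2-TZVP//B3LYP-D3(BJ)/def2-SVP. The calculation gives a barrier of 14.0 kcal/mol in electronic energy above the reactant at its lowest located minimum at ωB97M-V/def2-TZVP//B3LYP-D3(BJ)/def2-SVP in the gas phase. The blind forecast of 19.0 kcal/mol for the barrier in electronic energy above the reactant at its lowest located minimum at ωB97M-V/def2-TZVP//B3LYP-D3(BJ)/def2-SVP in the gas phase was 5.0 kcal/mol too high.

We now walk through the kinds of energy. Zero-point energy brings us to a barrier of 13.6 kcal/mol in electronic energy with zero-point energy above the reactant at its lowest located minimum at ωB97M-V/def2-TZVP//B3LYP-D3(BJ)/def2-SVP in the gas phase. For the enthalpy we write down a barrier of 13.1 kcal/mol in enthalpy above the reactant at its lowest located minimum at ωB97M-V/def2-TZVP//B3LYP-D3(BJ)/def2-SVP in the gas phase. The free energy of activation is the free-energy difference between the saddle point and the reactant, the quantity that enters the rate constant in transition state theory. The harmonic treatment puts on the board a barrier of 14.3 kcal/mol in free energy (harmonic, 1 atm) above the reactant at its lowest located minimum at ωB97M-V/def2-TZVP//B3LYP-D3(BJ)/def2-SVP in the gas phase. Treating the low modes separately, we reach a barrier of 14.2 kcal/mol in free energy (low modes after Grimme, 1 atm) above the reactant at its lowest located minimum at ωB97M-V/def2-TZVP//B3LYP-D3(BJ)/def2-SVP in the gas phase. Changing the standard state leaves us with a barrier of 14.3 kcal/mol in free energy (harmonic, 1 M) above the reactant at its lowest located minimum at ωB97M-V/def2-TZVP//B3LYP-D3(BJ)/def2-SVP in the gas phase. With both changes in place, we arrive at a barrier of 14.2 kcal/mol in free energy (low modes after Grimme, 1 M) above the reactant at its lowest located minimum at ωB97M-V/def2-TZVP//B3LYP-D3(BJ)/def2-SVP in the gas phase.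

Now we keep the geometries and change the method. On the geometries optimised at B3LYP-D3(BJ)/def2-SVP, the saddle point's and those of the minima on both sides, the barrier in electronic energy above the reactant at its lowest located minimum in the gas phase comes to 13.2 kcal/mol at B3LYP-D3(BJ)/def2-SVP, 14.0 kcal/mol at B3LYP-D3(BJ)/def2-TZVP, 14.8 kcal/mol at M06-2X/6-31G(d), 16.9 kcal/mol at M06-2X/def2-TZVP and 14.0 kcal/mol at ωB97M-V/def2-TZVP. We can also take these one at a time. Set against B3LYP-D3(BJ)/def2-SVP, B3LYP-D3(BJ)/def2-TZVP//B3LYP-D3(BJ)/def2-SVP moves the barrier, counted from the reactant at its lowest located minimum, by 0.7 kcal/mol, which counts as about the same, both in electronic energy in the gas phase. Set against B3LYP-D3(BJ)/def2-SVP, M06-2X/6-31G(d)//B3LYP-D3(BJ)/def2-SVP raises the barrier, counted from the reactant at its lowest located minimum, by 1.5 kcal/mol, both in electronic energy in the gas phase. Set against B3LYP-D3(BJ)/def2-SVP, M06-2X/def2-TZVP//B3LYP-D3(BJ)/def2-SVP raises the barrier, counted from the reactant at its lowest located minimum, by 3.7 kcal/mol, both in electronic energy in the gas phase.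

The continuum media come last. Going from the gas phase to a conductor-like polarizable continuum model of toluene at B3LYP-D3(BJ)/def2-SVP, in electronic energy, moves the barrier, counted from the reactant at its lowest located minimum, by 0.2 kcal/mol, which counts as about the same, and going from the gas phase to the SMD (solvation model based on density) continuum model of toluene at B3LYP-D3(BJ)/def2-SVP, in electronic energy, moves the barrier, counted from the reactant at its lowest located minimum, by 0.9 kcal/mol, which counts as about the same. We turn to the second medium. Going from the gas phase to a conductor-like polarizable continuum model of acetonitrile at B3LYP-D3(BJ)/def2-SVP, in electronic energy, moves the barrier, counted from the reactant at its lowest located minimum, by 0.5 kcal/mol, which counts as about the same, and going from the gas phase to the SMD (solvation model based on density) continuum model of acetonitrile at B3LYP-D3(BJ)/def2-SVP, in electronic energy, lowers the barrier, counted from the reactant at its lowest located minimum, by 1.3 kcal/mol.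

Where does the step lead? The path ends with a -17.6 kcal/mol reaction energy in electronic energy between the minima at the two ends of the path at B3LYP-D3(BJ)/def2-SVP in the gas phase. We also note a -22.9 kcal/mol reaction energy in electronic energy between the minima at the two ends of the path at ωB97M-V/def2-TZVP//B3LYP-D3(BJ)/def2-SVP in the gas phase. The board adds a -22.8 kcal/mol reaction energy in electronic energy between the separate, relaxed molecules of the two sides at ωB97M-V/def2-TZVP//B3LYP-D3(BJ)/def2-SVP in the gas phase. The blind forecast of -12.0 kcal/mol for the reaction energy in electronic energy between the separate, relaxed molecules of the two sides at ωB97M-V/def2-TZVP//B3LYP-D3(BJ)/def2-SVP in the gas phase was 10.8 kcal/mol too high.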